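What the forecaster could see was the pair of drawn reactants, the drawn product, the list of bonds that change and the setting of the calculation. What it could not see was any energy, any distance or any bond order. The case is the addition of `[CH:2]#[N+:5][O-:1]` to `[CH2:6]=[CH:9]C(=O)OC(C)C`, which gives `CC(C)OC(=O)[C@H:9]1[CH:2]=[N:5][O:1][CH2:6]1`, and in the naming used below partner A is `[CH:2]#[N+:5][O-:1]`, which bears O1, C2 and N5, and partner B is `[CH2:6]=[CH:9]C(=O)OC(C)C`, which bears C6 and C9. As drawn, the three atoms C2, N5 and O1 make up a chain with a formal positive charge on the nitrogen and a formal negative charge on the oxygen. C9 bears the ester group, and C6 is the methylene end of the alkene. C2-C9 forms and O1-C6 forms, so a ring of five atoms is closed, with the ester group on the ring carbon next to C2.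

The forecaster reasoned that the ester group would make the methylene end the natural partner of the dipole's carbon. It thought that the drawn orientation was therefore the electronically mismatched one, and that this should raise the barrier. To the forecaster, conjugation of the ester group with C9 should still bring the carbon-carbon contact closer than the carbon-oxygen contact, but with a smaller gap than it thought usual. The forecaster assumed that the s-trans arrangement would leave the ester group out of the dipole's way, so that the conformation should matter little for the barrier. The forecaster judged additions of this kind to be fast, and it expected a strong release of energy on closing the ring. From that the forecaster inferred a reactant-like saddle point, where both new contacts should still be long.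

The geometry is the opening matter for inspection. At the saddle point the reacting atoms C2, N5, O1, C6 and C9 form a ring of five atoms. For the carbon-carbon contact the optimised structure has a C2-C9 distance of 2.21 Å at the transition state, against a C2-C9 distance of 1.52 Å at the product end of the path. On this distance, the blind forecast of 2.20 Å for C2-C9 at the transition state was 0.01 Å too short, which counts as a hit. The carbon-oxygen contact shows an O1-C6 distance of 2.26 Å, and the same pair of atoms ends with an O1-C6 distance of 1.45 Å at the product end of the path. The blind forecast of 2.35 Å for O1-C6 at the transition state was 0.09 Å too long, which counts as a hit.

How much bonding goes with these distances is a separate question, and it needs a definition: the bond orders are of Wiberg's kind, in the IAO basis and the charges are IAO charges, at B3LYP-D3(BJ)/def2-SVP. By that count, the bond order of C2-C9 at the transition state, 0.29, and that of O1-C6, 0.26, are about the same. Within the two partners, the calculation finds a bond order of 2.16 for C2-N5 at the transition state, a bond order of 1.60 for C9-C6 and a bond order of 1.42 for N5-O1. On average the two forming bonds stand at 29% of their change in bond order. As for the course of the path, along the path the bonds change in one stage. Regarding the position of the saddle point along that course, the blind forecast that the transition state would be early holds: the saddle point is early.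

The energies remain, and a convention must be fixed for them: barriers are counted from the separated molecules; unless something else is named they are given in enthalpy, in the gas phase, at ωB97M-V/def2-TZVP//B3LYP-D3(BJ)/def2-SVP. The closing of the ring comes with a -43.0 kcal/mol reaction energy in enthalpy between the separate, relaxed molecules of the two sides at ωB97M-V/def2-TZVP//B3LYP-D3(BJ)/def2-SVP in the gas phase. A decomposition of the climb is available in electronic energy only: the 18.7 kcal/mol of electronic energy to distort partner A, the 4.2 kcal/mol of electronic energy to distort partner B and the electronic interaction energy of -14.1 kcal/mol between them add up to the barrier of 8.8 kcal/mol in electronic energy above the separated molecules at B3LYP-D3(BJ)/def2-SVP in the gas phase. Between the two distortion terms, the electronic distortion energy of partner B at B3LYP-D3(BJ)/def2-SVP in the gas phase, 4.2 kcal/mol, is smaller than that of partner A, 18.7 kcal/mol. The enthalpy of activation itself is obtained as a barrier of 13.1 kcal/mol in enthalpy above the separated molecules at ωB97M-V/def2-TZVP//B3LYP-D3(BJ)/def2-SVP in the gas phase. For that quantity, the blind forecast of 12.0 kcal/mol for the barrier in enthalpy above the separated molecules at ωB97M-V/def2-TZVP//B3LYP-D3(BJ)/def2-SVP in the gas phase was 1.1 kcal/mol too low, which counts as a hit.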